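The question is how high the barrier of the step below stands, and which number it takes in each kind of energy.

The step as drawn is `C[N+:7](=[CH2:1])[N-:5]C(=O)C(F)(F)F.C[C:4]#[C:2]c1ccoc1>>C[N:7]1[CH2:1][C:2](c2ccoc2)=[C:4](C)[N:5]1C(=O)C(F)(F)F`. In the first molecule N7 carries a methyl group and a formal positive charge and is doubly bonded to the methylene carbon C1, while its neighbour N5 bears a formal negative charge and a trifluoroacetyl group. In the second molecule C2 and C4 share the triple bond; C2 bears a furan ring and C4 a methyl group. C1-C2 forms and N5-C4 forms, C1-N7 drops to a single bond, and C2-C4 is drawn double in the product. The product holds a new five-membered ring. Its members, in order, are N7, C1, C2, C4 and N5. The step drawn here, read from left to right, is a 1,3-dipolar cycloaddition of an azomethine imine to an alkyne.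

Two things are open. How high does the saddle point stand above the two separate molecules? Which number does that height take as each term of the energy joins in?

Unless something else is named, an energy here is an electronic energy at ωB97M-V/def2-TZVP on geometries from B3LYP-D3(BJ)/def2-SVP in the gas phase and a barrier is counted from the separated molecules. For the bare electronic energy, the calculation gives a barrier of 12.7 kcal/mol at ωB97M-V/def2-TZVP//B3LYP-D3(BJ)/def2-SVP in the gas phase, in electronic energy, above the separated molecules. The next term is zero-point energy, and with it the step has a barrier of 13.8 kcal/mol at ωB97M-V/def2-TZVP//B3LYP-D3(BJ)/def2-SVP in the gas phase, in electronic energy with zero-point energy, above the separated molecules. Enthalpy comes next, and here the step has a barrier of 13.3 kcal/mol at ωB97M-V/def2-TZVP//B3LYP-D3(BJ)/def2-SVP in the gas phase, in enthalpy, above the separated molecules. On the same comparison, the barrier, counted from the separated molecules, moves by 0.6 kcal/mol when enthalpy takes the place of electronic energy at B3LYP-D3(BJ)/def2-SVP in the gas phase: the two values count as about the same.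

The next kind is free energy, and its harmonic form yields a barrier of 28.8 kcal/mol at ωB97M-V/def2-TZVP//B3LYP-D3(BJ)/def2-SVP in the gas phase, in free energy (harmonic, 1 atm), above the separated molecules. The barrier, counted from the separated molecules, rises by 16.1 kcal/mol when free energy (harmonic, 1 atm) takes the place of electronic energy at B3LYP-D3(BJ)/def2-SVP in the gas phase.

The treatment of low modes after Grimme gives each vibration an entropy between that of a harmonic oscillator and that of a free rotor, nearer the rotor the softer the vibration, while zero-point energy and enthalpy stay harmonic. With that treatment the saddle point stands at a barrier of 28.8 kcal/mol at ωB97M-V/def2-TZVP//B3LYP-D3(BJ)/def2-SVP in the gas phase, in free energy (low modes after Grimme, 1 atm), above the separated molecules.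

The standard state is the remaining choice. The harmonic treatment then yields a barrier of 26.9 kcal/mol at ωB97M-V/def2-TZVP//B3LYP-D3(BJ)/def2-SVP in the gas phase, in free energy (harmonic, 1 M), above the separated molecules. The treatment of low modes after Grimme then yields a barrier of 26.9 kcal/mol at ωB97M-V/def2-TZVP//B3LYP-D3(BJ)/def2-SVP in the gas phase, in free energy (low modes after Grimme, 1 M), above the separated molecules.

Where does the step lead once the ring has closed? The path shows a reaction energy of -42.2 kcal/mol at B3LYP-D3(BJ)/def2-SVP in the gas phase, in electronic energy, between the minima at the two ends of the path. The step has a reaction energy of -43.2 kcal/mol at ωB97M-V/def2-TZVP//B3LYP-D3(BJ)/def2-SVP in the gas phase, in electronic energy, between the minima at the two ends of the path.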